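Look at the two molecules as drawn: `CS(=O)(=O)[N:8]=[N+:9]=[N-:3].c1csc([C:7]#[CH:4])c1>>CS(=O)(=O)[n:8]1[n:9][n:3][cH:4][c:7]1-c1cccs1`. What sits on the reacting atoms? On the azide, N8 carries the methylsulfonyl group, N9 stands in the middle of the nitrogen chain, and N3 is the terminal nitrogen. On the alkyne, C7 carries the thiophene ring and C4 carries a hydrogen. Two bonds form, N8-C7 and N3-C4. The product holds a new ring of five atoms, three nitrogens and two carbons, and the thiophene ring hangs on it as a substituent.

As drawn, from left to right, this step is a 1,3-dipolar cycloaddition of an azide to an alkyne.

Now, how high is the barrier? And when you quote it, which number do you mean? One saddle point can carry several correct values, so you need to ask what each of them counts, and how each one stands beside the others.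

What follows is electronic energy at ωB97M-V/def2-TZVP on geometries from B3LYP-D3(BJ)/def2-SVP in the gas phase, with each barrier counted from the separated molecules, wherever nothing else is named. The calculation gives a barrier of 20.5 kcal/mol at ωB97M-V/def2-TZVP//B3LYP-D3(BJ)/def2-SVP in the gas phase, in electronic energy, above the separated molecules.

What comes with the vibrations? Take zero-point energy next, and you reach a barrier of 20.9 kcal/mol at ωB97M-V/def2-TZVP//B3LYP-D3(BJ)/def2-SVP in the gas phase, in electronic energy with zero-point energy, above the separated molecules. Then comes enthalpy, with a barrier of 20.7 kcal/mol at ωB97M-V/def2-TZVP//B3LYP-D3(BJ)/def2-SVP in the gas phase, in enthalpy, above the separated molecules.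

And free energy? Here you meet a barrier of 32.6 kcal/mol at ωB97M-V/def2-TZVP//B3LYP-D3(BJ)/def2-SVP in the gas phase, in free energy (harmonic, 1 atm), above the separated molecules. Change the treatment of the low modes, and the saddle point stands at a barrier of 34.3 kcal/mol at ωB97M-V/def2-TZVP//B3LYP-D3(BJ)/def2-SVP in the gas phase, in free energy (low modes after Grimme, 1 atm), above the separated molecules.

One more choice remains. A standard state is the reference concentration or pressure at which every species is taken to stand when its free energy is quoted. Move the reference across, and the harmonic treatment brings a barrier of 30.7 kcal/mol at ωB97M-V/def2-TZVP//B3LYP-D3(BJ)/def2-SVP in the gas phase, in free energy (harmonic, 1 M), above the separated molecules. The other treatment of the low modes brings a barrier of 32.4 kcal/mol at ωB97M-V/def2-TZVP//B3LYP-D3(BJ)/def2-SVP in the gas phase, in free energy (low modes after Grimme, 1 M), above the separated molecules.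

What about the method itself? Keep the geometries and change the level. The barrier in electronic energy above the separated molecules in the gas phase, always with the saddle point and the minima on both sides as optimised at B3LYP-D3(BJ)/def2-SVP, comes to 13.3 kcal/mol at B3LYP-D3(BJ)/def2-SVP, 13.8 kcal/mol at PBE0-D3(BJ)/def2-SVP, 16.8 kcal/mol at PBE0-D3(BJ)/def2-TZVP, 22.5 kcal/mol at ωB97X-D/def2-TZVP and 20.5 kcal/mol at ωB97M-V/def2-TZVP.

And a solvent around the molecules? Start with the polar continuum. The barrier, counted from the separated molecules, rises by 1.7 kcal/mol on the way from the gas phase into a conductor-like polarizable continuum model of acetonitrile, at B3LYP-D3(BJ)/def2-SVP, in electronic energy. With the second model, the barrier, counted from the separated molecules, moves by 0.9 kcal/mol on the way from the gas phase into the SMD (solvation model based on density) continuum model of acetonitrile, at B3LYP-D3(BJ)/def2-SVP, in electronic energy: the two values count as about the same. Now turn to the other solvent. The barrier, counted from the separated molecules, moves by 1.0 kcal/mol on the way from the gas phase into a conductor-like polarizable continuum model of toluene, at B3LYP-D3(BJ)/def2-SVP, in electronic energy: the two values count as about the same. With its second model, the barrier, counted from the separated molecules, moves by 0.1 kcal/mol on the way from the gas phase into the SMD (solvation model based on density) continuum model of toluene, at B3LYP-D3(BJ)/def2-SVP, in electronic energy: the two values count as about the same.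

Where does the step lead? The path has a reaction energy of -53.8 kcal/mol at B3LYP-D3(BJ)/def2-SVP in the gas phase, in electronic energy, between the minima at the two ends of the path. The step also shows a reaction energy of -55.7 kcal/mol at ωB97M-V/def2-TZVP//B3LYP-D3(BJ)/def2-SVP in the gas phase, in electronic energy, between the minima at the two ends of the path.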